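Question: how does the step `COC(=O)[C@:5]12[C@@H](C)[C@H](C=O)[C@H:3]([CH:9]=[N:2]1)[N:8]=[N:4]2>>COC(=O)[C:5]1=[N:2][CH:9]=[CH:3][C@@H](C=O)[C@@H]1C.[N:8]#[N:4]` run along its path, and how high is its barrier?

C5 is a bridgehead carbon. It carries the ester group and is bonded to N2, to N4 and to the ring carbon that bears the methyl group. C3 is the other bridgehead. It carries a hydrogen and is bonded to N8, to C9 and to the ring carbon that bears the aldehyde group. N4 and N8 form the azo bridge between C5 and C3, and C9 is double-bonded to N2. C5-N4 and N8-C3 break. C5-N2 rises to a double bond, C3-C9 rises to a double bond, and C9-N2 drops to a single bond. N4 and N8 leave as dinitrogen, and a ring of six atoms stays behind with C5, N2, C9 and C3 in it.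

The step drawn here, read from left to right, is a retro-Diels-Alder loss of dinitrogen from the bicyclic adduct of an azine and an alkene.

The forecaster reasoned that C5-N4 would be the easier bond to lengthen, because the ester group and N2 could spread the deficiency developing at C5, but was mistaken about the ester, which is an electron acceptor and does not relieve an electron deficiency. The forecaster thought that C3 would be less able to stabilize the loosening of N8-C3. From this one would expect C5-N4 to stretch ahead of N8-C3. The forecaster reasoned that the drive toward the triple bond of dinitrogen would then pull the second bond apart without a second barrier, so that a path in one stage should result. The forecaster pictured a central transition state. Ring flattening and rehybridization at C5 and C3 should give it that character. The forecaster reasoned that the ester and imine groups would lower the barrier relative to a bare hydrocarbon analog.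

The setting, unless another is named: electronic energy, B3LYP-D3(BJ)/def2-SVP, the gas phase, with a barrier measured from the minimum at the reactant end of the path. By bond order is meant the Wiberg bond order in the IAO basis, by charge the IAO charge.

Where does the transition state lie on the path? The transition state is reached at 25% of the stretch of the path in which the bonds change. The bonds to watch there are C5-N4 and N8-C3. 25% into the stretch of the path in which the bonds change, the electronic energy at B3LYP-D3(BJ)/def2-SVP in the gas phase stands at 6.0 kcal/mol above the minimum at the reactant end of the path; C5-N4 is 1.81 Å long (bond order 0.57), N8-C3 is 1.80 Å long (0.60).

How high is the barrier? It comes to a barrier of 9.7 kcal/mol in electronic energy above the minimum at the reactant end of the path at ωB97M-V/def2-TZVP//B3LYP-D3(BJ)/def2-SVP in the gas phase, and to a barrier of 6.0 kcal/mol in electronic energy above the minimum at the reactant end of the path at B3LYP-D3(BJ)/def2-SVP in the gas phase. The blind forecast of 30.0 kcal/mol for the barrier in electronic energy above the minimum at the reactant end of the path at B3LYP-D3(BJ)/def2-SVP in the gas phase was 24.0 kcal/mol too high.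

The blind forecast that the transition state would be central does not hold: the two breaking bonds have made 37% of their change in bond order at the transition state, on average: by that measure (under 40% early, over 60% late) it is early; where it lies on the way, in per cent of the stretch, is another measure.

Do C5-N4 and N8-C3 change one after the other or in unison? The blind forecast that C5-N4 would change before N8-C3 along the path does not hold: along the path C5-N4 and N8-C3 change together. C5-N4 and N8-C3 are about equally far along at the transition state.

As for the form of the profile, the blind forecast that the path would run in one stage holds: the path has a single stage.

The same two bonds, C5-N4 and N8-C3, remain the ones to follow on the way down. 77% into the stretch of the path in which the bonds change, the electronic energy at B3LYP-D3(BJ)/def2-SVP in the gas phase stands at 15.9 kcal/mol below the minimum at the reactant end of the path; C5-N4 is 2.30 Å long (bond order 0.10), N8-C3 is 2.33 Å long (0.10).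

From the point at 77% of that stretch the energy has 19.5 kcal/mol yet to fall to the minimum at the product end of the path. The calculation gives a reaction energy that comes to -35.4 kcal/mol in electronic energy between the minima at the two ends of the path at B3LYP-D3(BJ)/def2-SVP in the gas phase.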